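`CC(=O)/[CH:8]=[N+:5](/C)[O-:7].O=C(C(F)(F)F)[CH:3]=[CH2:4]`

Five atoms form the ring in which the bonds change here: C8, N5, O7, C4 and C3. You have the step in front of you as drawn: `CC(=O)/[CH:8]=[N+:5](/C)[O-:7].O=C(C(F)(F)F)[CH:3]=[CH2:4]>>CC(=O)[C@@H:8]1[N:5](C)[O:7][CH2:4][C@H:3]1C(=O)C(F)(F)F`. The step drawn here, read from left to right, is a 1,3-dipolar cycloaddition of a nitrone to an alkene. What do you have on the left? One molecule is the nitrone, whose C8 is doubly bonded to N5; N5 bears a formal positive charge, and O7, singly bonded to N5, bears a formal negative charge. The other is an alkene with a double bond between C3 and C4. And on the right? You have one neutral molecule, a saturated ring that holds N5 and O7 as neighbours, and the formal charges are gone. Which bonds are new? C8-C3 forms, joining the carbon end of the nitrone to the substituted alkene carbon, and O7-C4 forms, joining the nitrone oxygen to the methylene end. Which bonds are lost? You will find none broken outright in the drawing: C8-N5 drops to a single bond, and C3-C4 drops to a single bond. Now look at what the reacting atoms carry. An acetyl group stands on C8, and a methyl group on N5. A trifluoroacetyl group stands on C3, and C4 is the methylene end. C8 and C3 are stereocentres in the product as drawn. The transition state is endo, with the trifluoroacetyl group as the reference group. Both reaction energies are differences between the separate, relaxed molecules of the two sides, product side less reactant side; the level is B3LYP-D3(BJ)/def2-SVP in the gas phase, for geometries and harmonic frequencies too; throughout this class two molecules become one. For this step the calculation gives a reaction energy of -27.4 kcal/mol in electronic energy and of -23.7 kcal/mol with zero-point energy: its correction is +3.7 kcal/mol. Every vibration keeps some energy even at absolute zero, its zero-point energy; two molecules end as one, so free motion has turned into further vibrations, and the product side holds more zero-point energy. For the 22,029 computed steps of whatever class in which two molecules become one, the largest with 28 non-hydrogen atoms, the correction has a median of +4.5 kcal/mol, and four in five lie between +3.4 kcal/mol and +5.6 kcal/mol; where no class is known, add 4.5 kcal/mol to the electronic reaction energy and keep a margin of 1.1 kcal/mol. That count is mostly of cycloadditions, though, and a whole class of any kind can lie outside its margin. +4.2 kcal/mol is the median correction of 494 counted steps of this one class; four in five of them lie from +3.6 kcal/mol to +4.7 kcal/mol; this step lies inside that range. The reaction energy with zero-point energy of a further step of this class is estimated by its electronic reaction energy plus 4.2 kcal/mol, the margin being 0.6 kcal/mol, that range's farthest reach from its median; it is the correction's spread that the margin measures: how accurate the reaction energy is at this level is another matter. On this step the coarser rule gives -22.9 kcal/mol against -23.7 kcal/mol computed: 0.8 kcal/mol apart, inside the coarser rule's margin of 1.1 kcal/mol. The class's rule, worked likewise: -27.4 kcal/mol plus 4.2 kcal/mol gives -23.2 kcal/mol, 0.5 kcal/mol from the computed -23.7 kcal/mol, inside the class's margin of 0.6 kcal/mol; the nearer estimate is the class's.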